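Start with what you can read off the drawing: `N[C:7]([C:3](=O)O)=[C:8](N)[NH2:6]>>O=[C:3](O)[NH2:6].N[C:7]#[C:8]N`. In this step, as in every member of its class, a carbon-nitrogen bond forms, a carbon-carbon bond breaks, a carbon-nitrogen bond breaks and a carbon-carbon double bond becomes a triple bond; the members are steps that start from one molecule, all from a public data set and recomputed here. Of a structure only the changing bonds, and which of them have an atom in common, decide on membership; 10 non-hydrogen atoms is the largest member's size.

What sits on the reacting atoms of `N[C:7]([C:3](=O)O)=[C:8](N)[NH2:6]`? This one molecule is an acrylic acid with three amino groups. C7 carries one amino group and the carboxylic acid group, whose carbon is C3. C8, at the other end of the double bond C7-C8, carries two amino groups, and one of them has the nitrogen N6. Which atoms does the step touch? Four of them: C3, C7, C8 and N6, joined in the reactant as a chain N6, C8, C7, C3. How do the bonds change? The C8-N6 bond breaks and the new C3-N6 bond forms, which gives N6 a different carbon. The C3-C7 bond breaks as well, and C7-C8 rises to a triple bond. At the saddle point the reacting atoms form a ring of four atoms. What comes out? Two molecules: carbamic acid, `[NH2:6][C:3](=O)O`, where C3 now bears N6 beside its two oxygens, and diaminoacetylene, `N[C:7]#[C:8]N`, where C7 and C8 each bear one amino group on the new triple bond.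

In this class one molecule passes through the saddle point; its barriers here are measured from the minimum at the reactant end of the path, at B3LYP-D3(BJ)/def2-SVP, gas phase, on that level's own geometries and harmonic frequencies. No vibration is ever at rest; what all of them keep at absolute zero is the zero-point energy, and its change enters the barrier. In electronic energy the barrier is 83.4 kcal/mol, with zero-point energy 80.7 kcal/mol: this step's correction comes to -2.7 kcal/mol. In the 50 steps counted for this class the median correction is -2.8 kcal/mol, four in five from -3.8 kcal/mol to -2.2 kcal/mol; this step's correction lies inside that range. On a further step of the class take 2.8 kcal/mol off the electronic barrier and keep a margin of 1.0 kcal/mol: that held in at least four of five counted steps. Here: 80.6 kcal/mol with the median correction, 80.7 kcal/mol by the calculation: 0.1 kcal/mol apart, inside the margin.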